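`[CH2:8]=[CH:1]CN(c1[nH]cc2-c(c3ccccc3n2)[c:3]1)C(=O)c1ccccc1`

How much does it cost the aryl radical centre at C3 to bond to the allyl group on the neighbouring amide nitrogen?

The step as drawn: `[CH2:8]=[CH:1]CN(c1[nH]cc2-c(c3ccccc3n2)[c:3]1)C(=O)c1ccccc1>>n1c2c(cccc2)c2-c1c[nH]c1[c:3]2[C@@H:1]([CH2:8])CN1C(c1ccccc1)=O`

What happens here is a closure of a five-membered ring by an aryl radical on an allyl group.

Reading the structures: C3 is a ring carbon of the fused system and carries the open valence. Its neighbour in the ring holds the amide nitrogen, and that nitrogen also bears the benzoyl group and the allyl methylene. The allyl double bond runs between C1, the inner carbon, and C8, the terminal methylene. C1 bears one hydrogen and is joined to the methylene on the nitrogen. One bond forms, C1-C3, and nothing breaks as drawn. C8-C1 drops to a single bond. In the product the open valence sits on C8, which hangs off the new ring as a methylene.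

Open points: how far apart are C1 and C3 at the saddle point? What does the bond between C8 and C1 look like there? How high does the barrier lie, and where does the step finish?

The double bond gives the reference, C8-C1 at 1.32 Å at the start of the path. The calculation locates the forming bond as C1-C3 at 2.31 Å at the saddle point, beside C8-C1 of length 1.34 Å in the transition structure. For comparison, the closed structure has a C1-C3 distance of 1.52 Å at the product end and C8-C1 at 1.48 Å at the path's end.

Energy next. Behind both geometries and energies stands the neural network potential OrbMol v2. Throughout these notes, gas-phase free energy (low modes after Grimme, 1 atm and 298 K) is meant, counted from the starting minimum. How high is the climb? The ring closure needs a 3.7 kcal/mol barrier. And the finish? The balance for the step is a reaction energy that comes to -33.0 kcal/mol between the two end minima. A single initial conformer stands behind the barrier. The potential aims to copy ωB97M-V/def2-TZVPD.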